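`[H]/[N:2]=[CH:1]/[CH:8]=[CH:6]/N.C=[CH:4]C`

One partner is an open chain with an amino group on C6 at one end and an imine nitrogen, N2, bearing one hydrogen at the other end; the other partner is propene, whose middle carbon C4 bears a methyl group, a methylene end and the hydrogen H4: `[H]/[N:2]=[CH:1]/[CH:8]=[CH:6]/N.C=[CH:4]C>>C=[C:4](C)[CH:6](N)/[CH:8]=[CH:1]\[NH2:2]`. Sorted by what happens to the bonds, this step stands with steps that start from two molecules, from a public data set, recomputed alike, in which likewise a carbon-carbon bond forms, a hydrogen-nitrogen bond forms, a carbon-hydrogen bond breaks, a carbon-carbon single bond becomes a double bond, a carbon-carbon double bond becomes a single bond and a carbon-nitrogen double bond becomes a single bond. The class takes in which changing bonds share an atom and leaves out all else in a structure; in size the members go up to 9 non-hydrogen atoms. In the chain, C6 and C8 are joined by a double bond, C8 and C1 by a single bond, and C1 and N2 by a double bond, and each of these three carbons bears one hydrogen of its own. Two bonds form, C6-C4 and N2-H4. C4-H4 breaks, with H4 passing from carbon to nitrogen. Along the chain, C6-C8 drops to a single bond, C8-C1 rises to a double bond and N2-C1 drops to a single bond. At the saddle point the reacting atoms form a ring of six atoms: C4 and H4 from propene, and N2, C1, C8 and C6 from the chain. In the product, C6 bears the amino group, one hydrogen and the new link to C4, C4 bears no hydrogen, and N2 is an amino nitrogen with two hydrogens. Both barriers are electronic energies in the gas phase, counted from the separated molecules, on geometries from B3LYP-D3(BJ)/def2-SVP. Between B3LYP/def2-SVP and B3LYP-D3(BJ)/def2-SVP this step's barrier moves by -7.8 kcal/mol: from 39.0 kcal/mol to 31.2 kcal/mol. Its class, 51 steps computed alike, has a median of -6.1 kcal/mol for that change, with eight of ten from -7.5 kcal/mol to -5.0 kcal/mol: this step lies under the lower end of that span. Take the barrier at B3LYP/def2-SVP of a next step computed alike and add the median of its class; the barrier at B3LYP-D3(BJ)/def2-SVP should lie within 1.4 kcal/mol of that: of the steps counted, eight of ten or more bear that out. Taken as it is, this step's barrier at B3LYP/def2-SVP misses the one at B3LYP-D3(BJ)/def2-SVP by 7.8 kcal/mol; adding the median gives 32.9 kcal/mol and leaves 1.7 kcal/mol: outside the allowance. This step is one of the 51 steps counted.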